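The ring of atoms in which the bonds change has six members, and it comes straight from the drawn reaction: `Cl[C:4]([CH:9]=[CH2:6])=[CH2:7].CS(=O)(=O)[C:2]#[C:5]c1ccccc1>>CS(=O)(=O)[C:2]1=[C:5](c2ccccc2)[CH2:6][CH:9]=[C:4](Cl)[CH2:7]1`. Going round it: C2, C5, C6, C9, C4, C7. Four of these come from the diene `[CH2:6]=[CH:9][C:4](=[CH2:7])Cl`, which carries chlorine on C4; the other two are the alkyne carbons of `CS(=O)(=O)[C:2]#[C:5]c1ccccc1`, where C2 holds the sulfonyl group and C5 the phenyl group. Two bonds form, C6-C5 and C7-C2, and each closes one side of the ring. C9-C4 rises to a double bond. C6-C9 drops to a single bond, and so does C4-C7. C5-C2, a triple bond on the left, is a double bond in the product.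

As drawn, from left to right, this step is a Diels-Alder reaction with an alkyne as the dienophile.

A second start with the sulfonyl group turned by a quarter turn about its bond to the alkyne carbon led to another saddle point, about as high in electronic energy (b3lyp-d3bj with def2-svp), so the saddle point given here is one of the two found, and its barrier is not shown to be the lowest.

How high does this saddle point stand above the two molecules? How many numbers can that one height be quoted as, and which way does each change in the kind of energy go? What does a change of level do to it?

Before any number, the setting for these notes: the setting, unless another is named: electronic energy, ωB97M-V/def2-TZVP//B3LYP-D3(BJ)/def2-SVP, the gas phase, with a barrier measured from the separated molecules. Here the calculation gives a barrier of 16.1 kcal/mol at ωB97M-V/def2-TZVP//B3LYP-D3(BJ)/def2-SVP in the gas phase, in electronic energy, above the separated molecules.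

Zero-point energy is the first thing to bring in, and that version is a barrier of 16.9 kcal/mol at ωB97M-V/def2-TZVP//B3LYP-D3(BJ)/def2-SVP in the gas phase, in electronic energy with zero-point energy, above the separated molecules. Enthalpy is next, with a barrier of 16.6 kcal/mol at ωB97M-V/def2-TZVP//B3LYP-D3(BJ)/def2-SVP in the gas phase, in enthalpy, above the separated molecules. Free energy brings a barrier of 30.0 kcal/mol at ωB97M-V/def2-TZVP//B3LYP-D3(BJ)/def2-SVP in the gas phase, in free energy (harmonic, 1 atm), above the separated molecules. On the molar standard state, the harmonic treatment yields a barrier of 28.1 kcal/mol at ωB97M-V/def2-TZVP//B3LYP-D3(BJ)/def2-SVP in the gas phase, in free energy (harmonic, 1 M), above the separated molecules.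

The treatment after Grimme gives each vibration an entropy between that of a harmonic oscillator and that of a free rotor, closer to the rotor the softer the vibration, while zero-point energy and enthalpy stay harmonic. With that treatment the calculation has a barrier of 31.0 kcal/mol at ωB97M-V/def2-TZVP//B3LYP-D3(BJ)/def2-SVP in the gas phase, in free energy (low modes after Grimme, 1 atm), above the separated molecules. Its molar counterpart is a barrier of 29.2 kcal/mol at ωB97M-V/def2-TZVP//B3LYP-D3(BJ)/def2-SVP in the gas phase, in free energy (low modes after Grimme, 1 M), above the separated molecules.

How far does the level of theory move this barrier? One set of structures, the saddle point and the minima on both sides as optimised at B3LYP-D3(BJ)/def2-SVP, gives a barrier in electronic energy above the separated molecules in the gas phase of 7.5 kcal/mol at B3LYP-D3(BJ)/def2-SVP, 19.1 kcal/mol at B3LYP/6-31G(d), 11.9 kcal/mol at B3LYP-D3(BJ)/def2-TZVP, 10.2 kcal/mol at PBE0-D3(BJ)/def2-TZVP and 16.1 kcal/mol at ωB97M-V/def2-TZVP. Set against the level of the geometries, in electronic energy in the gas phase, the change from B3LYP-D3(BJ)/def2-SVP to B3LYP/6-31G(d)//B3LYP-D3(BJ)/def2-SVP raises the barrier, counted from the separated molecules, by 11.6 kcal/mol. Likewise, in electronic energy in the gas phase, the change from B3LYP-D3(BJ)/def2-SVP to B3LYP-D3(BJ)/def2-TZVP//B3LYP-D3(BJ)/def2-SVP raises the barrier, counted from the separated molecules, by 4.4 kcal/mol. The third comparison of this sort: in electronic energy in the gas phase, the change from B3LYP-D3(BJ)/def2-SVP to PBE0-D3(BJ)/def2-TZVP//B3LYP-D3(BJ)/def2-SVP raises the barrier, counted from the separated molecules, by 2.7 kcal/mol.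

What is left is where the step leads, to the six-membered ring with C5 carrying the phenyl group. The step has a reaction energy of -62.9 kcal/mol at B3LYP-D3(BJ)/def2-SVP in the gas phase, in electronic energy, between the minima at the two ends of the path. It also has a reaction energy of -63.1 kcal/mol at ωB97M-V/def2-TZVP//B3LYP-D3(BJ)/def2-SVP in the gas phase, in electronic energy, between the minima at the two ends of the path.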